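Two bonds have to change in `Clc1ccc(-c2cc[c:7]([N+:5]#[C-:1])cc2)cc1>>Clc1ccc(-c2cc[c:7]([C:1]#[N:5])cc2)cc1`: C7-C1 and C7-N5. As drawn, from left to right, this step is a rearrangement of an isocyanide to a nitrile.

On the left stands `[C-:1]#[N+:5][c:7]1ccc(-c2ccc(Cl)cc2)cc1`, a biphenyl: two six-membered benzene rings joined by a single carbon-carbon bond. One ring has a chlorine on the carbon para to that link. The other ring has the isocyanide group on C7, also para to the link. The remaining positions carry hydrogen, four on each ring. The isocyanide group is two atoms long. N5 is bonded to the ring carbon C7 and has a formal plus charge; C1 is the end atom, has a formal minus charge and is joined to N5 by a triple bond.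

On the right stands `[N:5]#[C:1][c:7]1ccc(-c2ccc(Cl)cc2)cc1`, a biphenyl with the same chlorine and a cyano group on C7. In that group C1 is bonded to the ring, N5 is the end atom, and a triple bond joins the two. The drawing of this side has no formal charges.

The new bond on the product side is C7-C1, from the ring carbon to the carbon of the cyano group. The bond that is gone is C7-N5, from the ring carbon to nitrogen. C1 has one neighbour in the reactant, N5, and two in the product, C7 and N5. N5 has two neighbours in the reactant, C7 and C1, and one in the product, C1. C7 has two ring carbons as neighbours on both sides, and it bears no hydrogen.

The geometries come from B3LYP-D3(BJ)/def2-SVP and stay the same at both levels; reaction energies are differences between the reactant and the product, each at its lowest located minimum; the energies are electronic, in the gas phase. The reaction energy of this step is -19.3 kcal/mol at B3LYP-D3(BJ)/def2-SVP, -19.7 kcal/mol at ωB97M-V/def2-TZVP; that is a shift of -0.4 kcal/mol. Among the 192 steps counted for this class, the same change of level shifts the reaction energy by -0.5 kcal/mol in the median, by -0.6 kcal/mol to -0.3 kcal/mol in eight of ten; this step is among those counted and lies inside that span. Given a further step of the class, the reaction energy at ωB97M-V/def2-TZVP is estimated as the one at B3LYP-D3(BJ)/def2-SVP less 0.5 kcal/mol, usually to within 0.2 kcal/mol, as far as that span reaches from the median; it is the shift's spread that the margin measures: how near either level comes to the true value is another matter. This step by the rule: -19.3 kcal/mol less 0.5 kcal/mol comes to -19.8 kcal/mol; at ωB97M-V/def2-TZVP the calculation gives -19.7 kcal/mol; the two values lie 0.1 kcal/mol apart, inside the margin.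

How often such an estimate holds was counted on some computed cases of the class; for further cases it may hold less often.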